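Two bonds have to break in `COC(=O)O[C:4]1=[C:5](OC)[CH2:6][C:2](=O)[O:9][CH2:7]1>>COC(=O)O[C:4]([C:5](OC)=[CH2:6])=[CH2:7].O=[C:2]=[O:9]`: C6-C2 and C7-O9. No bond forms between atoms that were apart in the reactant. C6-C5 rises to a double bond, C4-C7 rises to a double bond, and O9-C2 rises to a double bond. C5-C4 drops to a single bond. The reactant `COC(=O)O[C:4]1=[C:5](OC)[CH2:6][C:2](=O)[O:9][CH2:7]1` is a six-membered ring with one oxygen atom in it. C4 bears the methyl carbonate group through an oxygen atom, C5 bears a methoxy group, and C2 is the carbonyl carbon, joined to O9. The methylene carbons C6 and C7 become the two ends of the diene `[CH2:6]=[C:5](OC)[C:4](=[CH2:7])OC(=O)OC`, which keeps both groups on C4 and C5. C2 leaves with O9 and the carbonyl oxygen as `O=C=O`. The step drawn here, read from left to right, is a retro-hetero-Diels-Alder loss of carbon dioxide from a 3,6-dihydro-2-pyranone to a diene.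

How high is the saddle point between these structures? From which starting point is that height counted, and what happens to the number when the level of theory or the medium is changed? And where does the step end?

Unless something else is named, an energy here is an electronic energy at ωB97M-V/def2-TZVP on geometries from B3LYP-D3(BJ)/def2-SVP in the gas phase, and a barrier is counted from the reactant at its lowest located minimum. For this step the calculation gives a barrier of 36.9 kcal/mol in electronic energy above the reactant at its lowest located minimum at ωB97M-V/def2-TZVP//B3LYP-D3(BJ)/def2-SVP in the gas phase. The path through the saddle point ends, on the reactant side, at a minimum of its own, and that minimum is a second starting point. From it the count comes to a barrier of 35.9 kcal/mol in electronic energy above the minimum at the reactant end of the path at ωB97M-V/def2-TZVP//B3LYP-D3(BJ)/def2-SVP in the gas phase.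

The level of theory comes next, with the geometries held fixed. The barrier in electronic energy above the reactant at its lowest located minimum in the gas phase, always with the saddle point and the minima on both sides as optimised at B3LYP-D3(BJ)/def2-SVP, comes to 32.4 kcal/mol at B3LYP-D3(BJ)/def2-SVP, 29.7 kcal/mol at B3LYP-D3(BJ)/def2-TZVP, 39.2 kcal/mol at M06-2X/def2-TZVP and 36.9 kcal/mol at ωB97M-V/def2-TZVP. Two comparisons start from the level on which the geometries were optimised. One keeps the functional and changes the basis set: set against B3LYP-D3(BJ)/def2-SVP, B3LYP-D3(BJ)/def2-TZVP//B3LYP-D3(BJ)/def2-SVP lowers the barrier, counted from the reactant at its lowest located minimum, by 2.7 kcal/mol, both in electronic energy in the gas phase. The other changes the functional as well: set against B3LYP-D3(BJ)/def2-SVP, M06-2X/def2-TZVP//B3LYP-D3(BJ)/def2-SVP raises the barrier, counted from the reactant at its lowest located minimum, by 6.8 kcal/mol, both in electronic energy in the gas phase.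

The medium comes last, with two continuum models for each of two solvents. For the first solvent, going from the gas phase to a conductor-like polarizable continuum model of acetonitrile at B3LYP-D3(BJ)/def2-SVP, in electronic energy, lowers the barrier, counted from the reactant at its lowest located minimum, by 5.7 kcal/mol, and going from the gas phase to the SMD (solvation model based on density) continuum model of acetonitrile at B3LYP-D3(BJ)/def2-SVP, in electronic energy, lowers the barrier, counted from the reactant at its lowest located minimum, by 4.8 kcal/mol. For the second, going from the gas phase to a conductor-like polarizable continuum model of toluene at B3LYP-D3(BJ)/def2-SVP, in electronic energy, lowers the barrier, counted from the reactant at its lowest located minimum, by 3.0 kcal/mol, and going from the gas phase to the SMD (solvation model based on density) continuum model of toluene at B3LYP-D3(BJ)/def2-SVP, in electronic energy, lowers the barrier, counted from the reactant at its lowest located minimum, by 1.8 kcal/mol.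

The path shows a -8.0 kcal/mol reaction energy in electronic energy between the minima at the two ends of the path at B3LYP-D3(BJ)/def2-SVP in the gas phase. The step has a -7.5 kcal/mol reaction energy in electronic energy between the minima at the two ends of the path at ωB97M-V/def2-TZVP//B3LYP-D3(BJ)/def2-SVP in the gas phase.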